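On seeing `CC(=O)C(C)C` and `C[C-]=[NH2+]`, the forecaster thought of a methyl shift onto a carbonyl carbon. The labelled reaction is `C[C:5](=[O:3])[CH:8](C)[CH3:1].C[C-:4]=[NH2+:10]>>[H]/[N:10]=[C:4](\C)[CH:8](C)[C:5](C)([OH:3])[CH3:1]`. Read off the drawn structures, the changes are these. C8-C4 forms between the two reactants. C5-C1 forms and C8-C1 breaks, which places the methyl carbon C1 on the former carbonyl carbon in the product. O3-H10 forms and N10-H10 breaks, which places the hydrogen on oxygen in the product. The formal charges drawn on C4 and N10 in the reactant are absent in the product `[H]/N=C(\C)C(C)C(C)(C)O`, a single neutral molecule with an imine and a tertiary alcohol.

The forecaster reasoned that C5 would be made poorer in electrons as O3 takes up the proton. It reasoned that C8 would be rescued from electron deficiency by the incoming carbon C4. The forecaster judged methyl a poor migrating group compared with hydride or aryl. It pictured C1 bridging C8 and C5 in a three-centre arrangement, with the other changes expected to develop on the far side of C8. The forecaster argued that coordinating so many motions in one saddle point should be costly, and that the barrier should be high for that reason. For the geometry, the forecaster pictured C1 roughly equidistant in character between C8 and C5, so that C8-C1 should be stretched accordingly. The forecaster thought that C8-C4 should be the looser contact, since C4 would attack a carbon that is still tetrahedral. The forecaster concluded that bond breaking and bond forming would be comparably advanced, and that the transition state would be central.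

The energies are electronic energies at B3LYP-D3/TZVP in the gas phase, each side as the set optimised it, each molecule on its own: the energies and the saddle point come from the RGD1 data set, which assigned the saddle point to this reaction with a trained classifier and reports no path followed from it at a DFT level. Ours are the bond orders (Wiberg, IAO basis) and the IAO charges, at B3LYP-D3(BJ)/def2-SVP on the set's geometries.

The reacting atoms form a ring of seven atoms at the saddle point. The geometry comes before the energies, beginning with the new carbon-carbon contact that joins the two molecules. The optimised saddle point has C8-C4 at 2.31 Å at the transition state, and the forecast of 2.25 Å for C8-C4 is 0.06 Å shorter than the calculated value and counts as a hit. The methyl carbon is described by two distances. Toward the carbon that gives it up, the structure shows C8-C1 at 2.20 Å; the forecast of 2.05 Å for C8-C1 is 0.15 Å shorter than the calculated value and counts as a hit. Toward the carbonyl carbon, the same structure has C5-C1 at 2.01 Å. The hydrogen is found with N10-H10 at 1.04 Å and O3-H10 at 1.81 Å.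

The bond orders say how much of each change is present in this one picture. For the methyl carbon: C8-C1 has made 67% of its change in bond order, and C5-C1 has made 39% of its change in bond order. For the bond that joins the two molecules, C8-C4 has made 33% of its change in bond order. For the hydrogen, N10-H10 has made 14% of its change in bond order, and O3-H10 has made 12% of its change in bond order. The carbonyl bond is described by a C5-O3 bond order of 1.42. Among the breaking bonds, C8-C1 is further along than N10-H10 at the transition state. Over all five, the several forming and breaking bonds have made 33% of their change in bond order on average at the transition state, and the spread among them is expressed by a synchronicity of 0.70 at the transition state. On the position of the saddle point between the two sides, the blind forecast that the transition state would be central does not hold: this is an early transition state.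

The energies remain. The conversion as a whole has a reaction energy that comes to -41.7 kcal/mol. The way back has a reverse barrier of 91.5 kcal/mol above the product. In the forward direction the calculation gives a barrier above the separate reactants that comes to 49.7 kcal/mol; the blind forecast of 48.0 kcal/mol for the barrier lies 1.7 kcal/mol under the calculated value and counts as a hit.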